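Which bonds have to be made and broken in `O=[C:4]1[CH2:3][C:1](c2cccnc2)=[CH:8][CH2:9][O:5]1>>O=[C:4]=[O:5].c1cncc([C:1](=[CH2:3])[CH:8]=[CH2:9])c1`, and what does each reacting atom carry?

C3-C4 and C9-O5 are the two bonds that break. The step drawn here, read from left to right, is a retro-hetero-Diels-Alder loss of carbon dioxide from a 3,6-dihydro-2-pyranone to a diene.

The reactant is a cyclic ester, a six-membered ring of C4, C3, C1, C8, C9 and O5. C4 is the carbonyl carbon: it carries a doubly bonded oxygen outside the ring and a single bond to the ring oxygen O5. C3 is a methylene carbon with two hydrogens, joined to C4 on one side and to C1 on the other. C1 and C8 share the ring's carbon-carbon double bond. C1 also carries a pyridine ring, attached through a carbon that is separated from the ring nitrogen by one further carbon. C8 has one hydrogen. C9 is a second methylene carbon, joined to C8 and to O5.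

Once C3-C4 breaks and C9-O5 breaks, the six-membered ring is gone. C4 departs with O5 and the carbonyl oxygen, and O5-C4 rises to a double bond: this small molecule is carbon dioxide. The four carbons left behind make an open chain, in which C3-C1 rises to a double bond, C8-C9 rises to a double bond and C1-C8 drops to a single bond. C3 and C9 are now its two methylene ends, and the pyridine ring stands on the inner carbon C1, drawn unchanged.

Gas phase, electronic energies, barriers from the reactant at its lowest located minimum; the geometries come from B3LYP-D3(BJ)/def2-SVP. This step's barrier is 37.0 kcal/mol at B3LYP-D3(BJ)/def2-SVP and 33.8 kcal/mol at B3LYP-D3(BJ)/def2-TZVP: it moves by -3.2 kcal/mol. Its class, 476 steps computed alike, has a median of -2.9 kcal/mol for that change, with eight of ten from -3.5 kcal/mol to -2.3 kcal/mol: this step lies inside that span. What to allow for on a next step of this class computed alike: 0.6 kcal/mol around the barrier at B3LYP-D3(BJ)/def2-SVP with the class's median added, as in eight of ten or more of these steps. Held against this step: the sum, 34.1 kcal/mol, lies 0.3 kcal/mol from the barrier at B3LYP-D3(BJ)/def2-TZVP, 33.8 kcal/mol: inside the allowance.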